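Which bonds have to be made and broken in `[CH:2]#[N+:8][S-:7].CC(C)N(C)[C:9]#[N:5]>>CC(C)N(C)[c:9]1[s:7][n:8][cH:2][n:5]1`? The step drawn here, read from left to right, is a 1,3-dipolar cycloaddition of a nitrile sulfide to a cyano group.

C2-N5 and S7-C9 have to be made. The drawing shows no bond broken outright: C2-N8 and N5-C9 are triple bonds on the left and, with the ring written in alternating single and double bonds, double bonds on the right. Each new bond links one atom of one reactant to one atom of the other. C2 and S7 are the two ends of the three-atom chain of the nitrile sulfide `[CH:2]#[N+:8][S-:7]`, while N5 and C9 are the two atoms of the cyano group of `CC(C)N(C)[C:9]#[N:5]`. C2 carries a hydrogen. N8, the middle atom of the chain, bears a formal positive charge, and S7, at its end, bears a formal negative charge. The second reactant is uncharged: C9 carries an amino nitrogen with a methyl and an isopropyl group, and N5 is a terminal atom with no substituent. On the right stands one molecule, `CC(C)N(C)[c:9]1[n:5][cH:2][n:8][s:7]1`, an uncharged five-membered ring of two carbons, two nitrogens and one sulfur. The orientation as drawn puts S7 on the carbon that bears the amino group and N5 on the carbon that bears the hydrogen.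

Each reaction energy is the difference between the separate, relaxed molecules of the two sides: what the product side has, less what the reactant side has; in this class two molecules become one; energies, geometries and harmonic frequencies alike come from B3LYP-D3(BJ)/def2-SVP, gas phase. This step's reaction energy: -63.0 kcal/mol in electronic energy, -58.1 kcal/mol with zero-point energy; the correction is +4.9 kcal/mol. The correction is a change in zero-point energy, the energy that every vibration keeps even at absolute zero: one molecule made from two has more vibrations than the two had together. Class aside, over 22,029 computed steps in which two molecules become one, none larger than 28 non-hydrogen atoms, the median of the corrections is +4.5 kcal/mol and four in five fall between +3.4 kcal/mol and +5.6 kcal/mol; where no class is known, add 4.5 kcal/mol to the electronic reaction energy and keep a margin of 1.1 kcal/mol. That count is mostly of cycloadditions, though, and a whole class of any kind can lie outside its margin. Set apart as this class, 61 counted steps show a median correction of +3.7 kcal/mol, with +3.4 kcal/mol to +4.9 kcal/mol for four in five; this step's own correction lies at the upper end of that range. To estimate the reaction energy with zero-point energy of a further step of this class, add 3.7 kcal/mol to its electronic reaction energy and allow 1.2 kcal/mol, that range's farthest reach from its median; it is the correction's spread that the margin measures: how accurate the reaction energy is at this level is another matter. On this step, by the count of molecules alone, -63.0 kcal/mol plus 4.5 kcal/mol gives -58.5 kcal/mol, 0.4 kcal/mol from the computed -58.1 kcal/mol: inside the count's margin of 1.1 kcal/mol. The class's rule, worked likewise: -63.0 kcal/mol plus 3.7 kcal/mol gives -59.3 kcal/mol, 1.2 kcal/mol from the computed -58.1 kcal/mol, inside the class's margin of 1.2 kcal/mol; of the two the rule by the count of molecules lands nearer.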